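`N[O:4][C@H:8](O)[C:7](O)=[O:1]`

Which bonds among C7, C8, O1 and O4 are made and broken is read from the labelled reaction `N[O:4][C@H:8](O)[C:7](O)=[O:1]>>N[O:4][C@@:7]1(O)[O:1][C@H:8]1O`. Sorted by what happens to the bonds, this step stands with steps that start from one molecule, from two public data sets, recomputed at one level, in which likewise two carbon-oxygen bonds form, a carbon-oxygen bond breaks and a carbon-oxygen double bond becomes a single bond. The class takes in which changing bonds share an atom and leaves out all else in a structure; in size the members go up to 10 non-hydrogen atoms. The reactant is a carboxylic acid with two oxygen substituents on the carbon next to the acid group. C7 is the acid carbon: it bears a hydroxyl group and the doubly bonded O1, and it is joined to C8. C8 is a stereocentre as drawn and carries a hydrogen, a hydroxyl group and O4. O4 is the oxygen of an aminooxy group, with an amino group on its far side. In the step, C8-O4 breaks and C7-O4 forms, which moves the aminooxy group from C8 to C7. O1 gains a bond to carbon as C8-O1 forms, and C7-O1 drops to a single bond. At the saddle point the reacting atoms form a ring of four atoms: C7, O4, C8 and O1. New in the product is a three-membered ring of C7, C8 and O1, in which C7 now bears the aminooxy group and a hydroxyl group and is itself a stereocentre, and C8 bears a hydrogen and a hydroxyl group. In this class one molecule passes through the saddle point; its barriers here are measured from the minimum at the reactant end of the path, at B3LYP-D3(BJ)/def2-SVP, gas phase, on that level's own geometries and harmonic frequencies. Zero-point energy is what a molecule's vibrations keep at absolute zero; a barrier takes in its change from starting point to saddle point. In electronic energy the barrier is 59.7 kcal/mol, with zero-point energy 57.0 kcal/mol: this step's correction comes to -2.7 kcal/mol. In the 65 steps counted for this class the median correction is -1.8 kcal/mol, four in five from -3.2 kcal/mol to -1.1 kcal/mol; this step's correction lies inside that range. An estimate for a further step of the class: its electronic barrier with 1.8 kcal/mol taken off, give or take 1.4 kcal/mol; at least four counted steps in five bear that out. The rule's answer for this step is 57.9 kcal/mol, the calculated barrier 57.0 kcal/mol; they part by 0.9 kcal/mol: inside the margin.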